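Methoxy groups and saturated carbon rings flank the axis in both structures discussed here. `O(C)c1n[c:7](OC)[c:1](-[c:4]2[n:3](c3ncccc3[n:6]2)C2[CH2:5]CCC2)[cH:8]n1`, case A, joins a pyrimidine ring to an imidazole fused with a pyridine ring, and a cyclopentyl ring sits on the imidazole. `[cH:16]1cc(OC)c[c:13]([c:11]1-[c:12]1[n:14]c2cc(C(=O)C)ccc2[n:9]1C1[CH2:15]CCCC1)OC`, case B, joins a benzene ring to an imidazole fused with a benzene ring, with a cyclohexyl ring on the imidazole and an acetyl group on the fused ring. The step, each time, is a rotation around the bond between two aromatic rings, by way of the flat form. In case A the axis runs from C4, the imidazole carbon bonded to both N3 and N6, to C1 of the pyrimidine ring, and C12-C11 of case B has the same arrangement, with C12 bonded to both N9 and N14. The neighbours of the axis are of the same kinds in both drawings, and the difference there lies in the alkyl ring, cyclopentyl in case A and cyclohexyl in case B. Around C4-C1 of case A, C7 bears a methoxy group, C8 bears a hydrogen, N3 bears a branched alkyl carbon and N6 is bare. Next to the axis of case B, N14 is bare, N9 bears a branched alkyl carbon, C16 bears a hydrogen and C13 bears a methoxy group. Each aromatic ring also holds its other methoxy group on the atom opposite the axis, and in case A that carbon stands between the two ring nitrogen atoms. Both energies and geometries rest on a neural network potential, OrbMol v2. In the flat form of case A N3 lines up with C8, and N6 with C7. The twist of one ring against the other of case A reads 0° at the saddle point, against about 90° at the start and about 90° at the end. At the saddle point, where N3 of case A meets C8, H5···H8 is down to 1.98 Å. The measure is gas-phase electronic energy, from the starting minimum. The rotation takes a climb of 8.9 kcal/mol to the saddle point for case A. A single starting conformer stands behind each barrier. The end of case A lies at 0.1 kcal/mol against the start, which counts as level. The potential mimics ωB97M-V with def2-TZVPD. At the transition state N9 of case B faces C16 and N14 faces C13. The twist about C12-C11 of case B goes from about 85° at the start to 0° in the transition structure and to about 85° at the end. Where N9 of case B passes C16, the nearest approach is H15···H16 at 1.85 Å. Here the passage demands a climb of 14.2 kcal/mol to the saddle point for case B. End minus start of case B comes to 0.0 kcal/mol, and the two count as level. Each molecule has a single computed saddle point here, and more may exist. The comparison that follows rests on these two paths alone. Case A passes over a barrier 5.3 kcal/mol lower than that of case B. The pyrimidine nitrogen atoms, the fused pyridine ring and the acetyl group all lie away from the axis. These molecules differ in more than the groups next to the axis.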